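The case begins with the open chain `C/[C:4](O)=[N:6]/[C:1](O)=[CH:3]\C`. N6 is the central atom of the reacting part: it is drawn with a double bond to C4 and a single bond to C1. C4 bears a hydroxyl group and a methyl group. C1 bears a hydroxyl group as well and is drawn with a double bond to C3, a carbon that holds one hydrogen and a methyl group. Each of the two carbons next to nitrogen thus carries an oxygen substituent, and the chain ends in a methyl group on either side.

The product is `C[C:4]1(O)[N:6]2[C:1]1(O)[CH:3]2C`. To reach it from the chain, two new bonds are needed. C1-C4 forms, joining the two hydroxyl-bearing carbons, and C3-N6 forms, tying the outer alkene carbon to nitrogen. In the drawn structures C1-C3 drops to a single bond, and C4-N6 drops to a single bond too. The outcome as drawn is a bicycle of two three-membered rings that share the edge between nitrogen and one hydroxyl-bearing carbon; every atom of the former chain backbone is now part of a ring.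

Two questions are open. How high is the barrier of such a closure, and how far does the answer depend on the level that is asked? The saddle point and the minima on both sides were optimised at B3LYP-D3(BJ)/def2-SVP; every other level enters as a single point on those geometries. For what comes next, energies are given in electronic energy at B3LYP-D3(BJ)/def2-SVP in the gas phase, unless something else is named, and a barrier is counted from the minimum at the reactant end of the path.

The survey of levels is compact: on the geometries optimised at B3LYP-D3(BJ)/def2-SVP, the saddle point's and those of the minima on both sides, the barrier in electronic energy above the minimum at the reactant end of the path in the gas phase comes to 88.2 kcal/mol at B3LYP-D3(BJ)/def2-SVP, 89.4 kcal/mol at B3LYP/def2-SVP, 84.4 kcal/mol at M06-2X/def2-TZVP and 83.7 kcal/mol at ωB97M-V/def2-TZVP.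

The energy of the bicycle against the chain is the second quantity of interest. The geometry's own level yields a reaction energy in electronic energy between the minima at the two ends of the path at B3LYP-D3(BJ)/def2-SVP in the gas phase that comes to 54.1 kcal/mol. The same functional taken alone has a reaction energy in electronic energy between the minima at the two ends of the path at B3LYP/def2-SVP//B3LYP-D3(BJ)/def2-SVP in the gas phase that comes to 54.7 kcal/mol. Next stands a reaction energy in electronic energy between the minima at the two ends of the path at M06-2X/def2-TZVP//B3LYP-D3(BJ)/def2-SVP in the gas phase that comes to 44.1 kcal/mol. The remaining single points return a reaction energy in electronic energy between the minima at the two ends of the path at ωB97M-V/def2-TZVP//B3LYP-D3(BJ)/def2-SVP in the gas phase that comes to 45.2 kcal/mol.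

What remains is the shift of the barrier against the geometry's own level, in the same order. Going from B3LYP-D3(BJ)/def2-SVP to B3LYP/def2-SVP//B3LYP-D3(BJ)/def2-SVP, in electronic energy in the gas phase, raises the barrier, counted from the minimum at the reactant end of the path, by 1.2 kcal/mol. Going from B3LYP-D3(BJ)/def2-SVP to M06-2X/def2-TZVP//B3LYP-D3(BJ)/def2-SVP, in electronic energy in the gas phase, lowers the barrier, counted from the minimum at the reactant end of the path, by 3.8 kcal/mol. Going from B3LYP-D3(BJ)/def2-SVP to ωB97M-V/def2-TZVP//B3LYP-D3(BJ)/def2-SVP, in electronic energy in the gas phase, lowers the barrier, counted from the minimum at the reactant end of the path, by 4.5 kcal/mol.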